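`N#C[c:8]1[cH:6][cH:1]o[cH:3]1.N#C[C:5]#[CH:4]`

The bonds to be made are C1-C4 and C3-C5, and the bonds that change order are C6-C8, C1-C6, C8-C3 and C4-C5, all in this reaction: `N#C[c:8]1[cH:6][cH:1]o[cH:3]1.N#C[C:5]#[CH:4]>>N#C[C:8]1=[CH:6][C@@H:1]2O[C@H:3]1[C:5](C#N)=[CH:4]2`. As drawn, from left to right, this step is a Diels-Alder reaction with an alkyne as the dienophile.

The diene is `N#C[c:8]1[cH:6][cH:1]o[cH:3]1`, a furan with one cyano group. Its five-membered ring holds the oxygen and the carbons C1, C6, C8 and C3. C1 and C3 are the two carbons joined to the oxygen, and each carries a hydrogen. C6 also carries a hydrogen, and C8 carries the cyano group. That group therefore stands on the neighbour of C3, while C6 lies between C8 and C1.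

The alkyne is `[CH:4]#[C:5]C#N`. Its triple bond is C4-C5: C4 is the end that carries a hydrogen, and C5 carries the second cyano group. The two partners are joined so that C1 meets the hydrogen-bearing C4 and C3 meets the cyano-bearing C5.

Within the furan ring, C6-C8 rises to a double bond, and C1-C6 and C8-C3 each drop to a single bond. In the alkyne, C4-C5 drops from a triple to a double bond. No bond breaks, and no atom leaves.

The product is bicyclic: a new six-membered carbon ring runs through C1, C6, C8, C3, C5 and C4, and the oxygen now bridges C1 and C3. It has two double bonds, C6-C8 and C4-C5, and C8 and C5 each keep a cyano group.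

Barriers from the separated molecules, in electronic energy, in the gas phase, on geometries optimised at B3LYP-D3(BJ)/def2-SVP. This step's barrier is 26.5 kcal/mol at B3LYP/def2-SVP and 20.1 kcal/mol at B3LYP-D3(BJ)/def2-SVP: it moves by -6.4 kcal/mol. Of its class 78 steps are computed alike: for them that move has a median of -8.5 kcal/mol, and eight of ten lie between -9.8 kcal/mol and -7.3 kcal/mol: this step lies over the upper end of that span. For a next step of this class computed alike: add the class's median to the barrier at B3LYP/def2-SVP and allow for 1.3 kcal/mol: in eight of ten or more of these steps the sum lay that near the barrier at B3LYP-D3(BJ)/def2-SVP. This step's own sum, 18.0 kcal/mol, misses its barrier at B3LYP-D3(BJ)/def2-SVP by 2.1 kcal/mol: more than the allowance; taken as it is, the barrier at B3LYP/def2-SVP misses that at B3LYP-D3(BJ)/def2-SVP by 6.4 kcal/mol; this step is itself among the 78 steps counted.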